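An aryl ring on the carbonyl carbon and two ring methylene carbons on the nitrogen sit beside the moving bond in both drawings. In `c1cc2c(=O)[nH]nc(Cc3ccc(F)[c:2]([cH:1]3)[C:4]([N:3]3[CH2:5]/C(C(=O)/C(=C/c4ccc(cc4)F)[CH2:7]3)=C\c3ccc(F)cc3)=[O:6])c2cc1`, molecule A, C2 of the aryl ring is bonded to C4, while C5 and C7 are bonded to N3 inside a piperidinone ring. A fluorobenzylidene group stands on each ring carbon beside the ketone, and the aryl ring leads through a methylene link to a phthalazinone. In `c1[c:9]([cH:13]cc(C#Cc2ccc(OC)cc2)c1)[C:8]([N:10]1[CH2:11][C@@H](C[CH2:12]1)O)=[O:14]`, molecule B, C9 of the aryl ring is bonded to C8, while C11 and C12 are bonded to N10 inside a pyrrolidine ring. The hydroxyl carbon of that ring is bonded to C11, and an alkyne opposite C9 leads to a methoxyphenyl ring. Each shows a rotation about the carbon-nitrogen bond of a tertiary amide. At the moving part the two differ in the nitrogen ring and in the aryl ring: a fluorine stands on the carbon beside C2 in molecule A, whereas both carbons beside C9 in molecule B carry hydrogen. Both geometries and energies rest on OrbMol v2, a neural network potential. Which ring carbon faces the carbonyl oxygen at each end of molecule A? C5 and C7 of molecule A trade places: C5 is on the side of O6 in the first minimum, C7 in the second minimum. The drawing makes C5 and C7 of molecule A equivalent: the two ends differ only in how the rest is folded. The torsion angle O6-C4-N3-C5 of molecule A reads 51° at the transition state, against about -10° in the first minimum and about 175° in the second minimum. At the saddle point the dihedral angle O6-C4-N3-C7 of molecule A comes to -75°; it is about -160° in the first minimum and about -10° in the second minimum. At the transition state C5 and C7 of molecule A straddle the carbonyl plane and lean toward O6. C4-N3 of molecule A moves from 1.37 Å through 1.43 Å at the transition state to 1.36 Å. The sum of the three bond angles at N3 of molecule A reads about 335° at the transition state, against 352° in the first minimum and 360° in the second minimum. C4-O6 of molecule A goes from 1.22 Å in the first minimum to 1.21 Å at the saddle and to 1.22 Å in the second minimum. C4-C2 of molecule A turns as well on the way: the tilt about C4-C2, counted from flat, of molecule A reads about 35° at the transition state, against about 60° in the first minimum and about 60° in the second minimum. The same question now goes to molecule B. The side of O14 of molecule B is held by C11 in the first minimum and by C12 in the second minimum. The torsion angle O14-C8-N10-C12 of molecule B reads 58° at the saddle point, against about 160° in the first minimum and about 0° in the second minimum. The dihedral angle O14-C8-N10-C11 of molecule B reads -59° at the transition state, against about 5° in the first minimum and about -155° in the second minimum. At the transition state C11 and C12 of molecule B straddle the carbonyl plane and lean toward O14. In the first minimum C8-N10 of molecule B is 1.36 Å, at the saddle point 1.44 Å, in the second minimum 1.36 Å. At the saddle point the total of the bond angles around N10 of molecule B comes to about 330°; it is 356° in the first minimum and 356° in the second minimum. In the first minimum C8-O14 of molecule B is 1.22 Å, at the transition state 1.21 Å, in the second minimum 1.22 Å. C8-C9 of molecule B is 1.50 Å in the first minimum, 1.49 Å at the transition state and 1.50 Å in the second minimum. A turn about C9-C8 of molecule B comes with the motion: the departure from flat about C9-C8 of molecule B is about 40° in the first minimum, about 0° at the saddle point and about 45° in the second minimum. Numbers mean gas-phase electronic energy, measured from the starting form. The computation shows a barrier of 17.6 kcal/mol for molecule A and a barrier of 12.0 kcal/mol for molecule B. Each barrier comes from one starting conformer only. The end minus the start of molecule A is 0.8 kcal/mol, too little to call one the lower. OrbMol v2 was fitted to ωB97M-V/def2-TZVPD. End minus start of molecule B comes to 0.7 kcal/mol, and the two count as level. From molecule B to molecule A the barrier goes up by 5.6 kcal/mol. Beside the moving bond the drawings part at the fluorine on the aryl ring of molecule A and at the ring holding the nitrogen. These are different molecules, so a gap in barrier need not come from the axis alone. Both figures belong to the paths described here, each a turn of the amide bond together with its aryl neighbour. Each molecule has a single located saddle point here, and others may exist.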